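Question: for the loss of dihydrogen from `C[C@@H](O)CCO`, giving `C[C@@H](O)CC=O` and `[H][H]`, how high is the barrier, how long are the changing bonds at the transition state, and where on the path does that transition state stand?

The forecaster could see the drawn structures, the list of bonds that change, the method and the medium. It could see no energy, no optimised geometry and no bond order. The labelled reaction is `C[C@@H](O)C[CH2:9][OH:6]>>C[C@@H](O)C[CH:9]=[O:6].[H][H]`. Read off the drawing, C9 is the terminal carbon of the chain; it carries H9 and the hydroxyl oxygen O6, and O6 carries H6. In this step C9-H9 breaks, O6-H6 breaks and H9-H6 forms, while C9-O6 rises to a double bond. The four reacting atoms C9, H9, H6 and O6 make up a ring of four atoms at the transition state. The methyl group and the secondary hydroxyl group sit further along the chain and take no part in the bond changes.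

The forecaster reasoned that an elimination through four centres would be intrinsically costly, because the two hydrogen atoms would have to come close to each other while each was still partly attached to its parent atom. It thought that the orbital arrangement would suit the new sigma bond poorly. The remote hydroxyl group was expected to bring the barrier down only marginally. On the geometry, the forecaster pictured a hydrogen-hydrogen bond that should already be largely made and only somewhat stretched beyond its final length. The oxygen-hydrogen bond was expected to be clearly stretched past its equilibrium value. The forecaster concluded that the transition state would be both costly and late on the path.

Now the calculation, starting with the geometry. At the reactant minimum the optimised structure has O6-H6 at 0.97 Å at the reactant end of the path and C9-H9 at 1.11 Å. At the saddle point the pair of hydrogen atoms is found with H9-H6 at 1.00 Å at the transition state, against H9-H6 at 0.76 Å at the product end of the path. On this distance, the blind forecast of 1.02 Å for H9-H6 at the transition state is 0.02 Å longer than the calculated value and counts as a hit. The bond from oxygen to its hydrogen comes next, with O6-H6 at 1.39 Å. The forecast of 1.30 Å for O6-H6 is 0.09 Å shorter than the calculated value and counts as a hit. The third bond of the ring appears with C9-H9 at 1.47 Å. The saddle point carries a single imaginary frequency of 2111i cm-1, and of the stretching of the three forming and breaking bonds in the imaginary mode, O6-H6 makes up 45%.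

The height of the climb needs a convention: the level is ωB97M-V/def2-TZVP//B3LYP-D3(BJ)/def2-SVP in the gas phase and the energies are given in electronic energy, unless something else is named; a barrier is counted from the minimum at the reactant end of the path. Reaching the four-membered ring from the diol costs an 87.7 kcal/mol barrier in electronic energy above the minimum at the reactant end of the path at ωB97M-V/def2-TZVP//B3LYP-D3(BJ)/def2-SVP in the gas phase. For the energy, the blind forecast of 85.0 kcal/mol for the barrier in electronic energy above the minimum at the reactant end of the path at ωB97M-V/def2-TZVP//B3LYP-D3(BJ)/def2-SVP in the gas phase lies 2.7 kcal/mol under the calculated value.

What remains is the place of the saddle point on the path, and that is read from the bond orders. Here the charges are IAO charges and the bond orders are of Wiberg's kind, in the IAO basis, at B3LYP-D3(BJ)/def2-SVP. Of the two breaking bonds, O6-H6 stands at 79% of its change in bond order at the transition state, and C9-H9 stands at 59% of its change in bond order. For the forming bond, H9-H6 stands at 27% of its change in bond order. Over the whole set, the three forming and breaking bonds have made 55% of their change in bond order on average. As to position, the blind forecast that the transition state would be late does not hold: the saddle point is central.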